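Here is the step as drawn, and I want you to read it slowly with me: `C[C@@H:3]1[CH:5]=[C:2](c2cccc([N+](=O)[O-])c2)[CH2:9][N:1]=[N:8]1>>C/[CH:3]=[CH:5]/[C:2](c1cccc([N+](=O)[O-])c1)=[CH2:9].[N:1]#[N:8]`.

What sits on the atoms that matter? Start at C3: it carries a methyl group and one hydrogen, it is a stereocentre, and it is joined to N8 on one side and to C5 on the other. C5 carries one hydrogen and is joined to C2 by a carbon-carbon double bond. C2 bears the aryl group, a benzene ring with a nitro group meta to the point of attachment. C9 is a methylene carbon with two hydrogens, and it stands between C2 and N1. N1 and N8 carry no substituent, and a double bond joins them. Now count round the reactant `C[C@@H:3]1[CH:5]=[C:2](c2cccc([N+](=O)[O-])c2)[CH2:9][N:1]=[N:8]1`: C3, C5, C2, C9, N1, N8. That makes a six-membered ring with one carbon-carbon double bond and one nitrogen-nitrogen double bond. On the right you find the open chain `C=C(/C=C/C)c1cccc([N+](=O)[O-])c1` and the small molecule `N#N`.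

The step drawn here, read from left to right, is a retro-Diels-Alder loss of dinitrogen from a 3,6-dihydropyridazine to a diene.

Which bonds have to change? Two bonds break, C3-N8 and C9-N1, and no bond forms between atoms that were apart. Look at what remains. C3-C5 rises to a double bond. C2-C9 rises to a double bond. C5-C2 drops to a single bond. N1-N8 rises to a triple bond. What leaves the ring? N1 and N8 go off as one molecule, and the four carbons stay behind as a chain running C3, C5, C2, C9.

Where do the groups end up? The methyl group stays on C3, now an end of the diene, and C3 is a stereocentre no longer. The aryl group stays on C2, an inner carbon of the diene, and C5, the other inner carbon, keeps its hydrogen. C9 becomes the methylene end. Do the two breaking bonds look alike as drawn? You can see that they differ: C3-N8 runs from a carbon bearing a methyl group, and C9-N1 runs from a carbon bearing two hydrogens, right next to the aryl-bearing C2.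

Energies are electronic, at B3LYP-D3(BJ)/def2-SVP in the gas phase, counted from the minimum at the reactant end of the path; how far a bond has come means the share made of its change in Wiberg bond order between the path's two ends. 8.7 kcal/mol up to the saddle point, -31.5 kcal/mol from end to end of the path. At the saddle point C3-N8 measures 1.89 Å (bond order 0.53) and C9-N1 measures 1.76 Å (bond order 0.64). On the mean the two breaking bonds have come 38% of their way at the saddle point; the 274 steps of its class computed alike show a median of 38%, eight of ten between 35% and 41%: this step lies inside that span. Cut in two at their median reaction energy, -31.5 kcal/mol, these steps stand so: the more downhill half has its saddle points at a median of 38%, the other half at 39%: within a point of each other: in this class the two halves do not part; this step is of the more downhill half. Three classes computed alike, in the order of their median reaction energies, each with that median and with the median of how far the bonds have come at its saddle points: this step's class, 274 steps: -31.5 kcal/mol, 38%; a [2+2] cycloaddition of two ketenes to a cyclobutane-1,3-dione, 68 steps: -27.8 kcal/mol, 39%; a [1,5]-sigmatropic hydrogen shift, 508 steps: -3.4 kcal/mol, 49%. Eight of ten or more of the steps of this step's class keep within 3 points of its median; allow for as much on a next step of the class.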